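Begin at the reactant end of the path, before any bond has started to change. You have two separate molecules in front of you, `O=c1occcc1Cl` and `C#Cc1ccccn1`, and with labels on the reacting atoms the step reads `O=c1o[cH:1][cH:2][cH:6][c:8]1Cl.c1ccc([C:4]#[CH:3])nc1>>O=C1O[C@H:1]2[CH:2]=[CH:6][C@:8]1(Cl)[C:4](c1ccccn1)=[CH:3]2`. As drawn, from left to right, this step is a Diels-Alder reaction of a 2-pyrone with an alkyne.

What are you looking at in the pyrone? It is a six-membered ring that holds one ring oxygen, a carbonyl carbon and four further carbons. Walk round it from the ring oxygen. C1 comes next and bears a hydrogen; then come C2 and C6, each bearing a hydrogen; then comes C8, which bears the chlorine and is joined to the carbonyl carbon. That carbonyl carbon closes the ring back to the oxygen. So the two ends of the reacting stretch carry different neighbours as drawn: C1 has the ring oxygen on it, and C8 has the chlorine on it and the carbonyl group beside it.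

And the alkyne? Its triple bond runs between C3 and C4. C3 is the terminal carbon and bears a hydrogen. C4 bears a pyridine ring, joined through the ring carbon next to the nitrogen.

Which bonds change? Two bonds form: C8-C4 joins the chlorine-bearing carbon to the pyridine-bearing carbon, and C1-C3 joins the oxygen-bearing carbon to the terminal alkyne carbon. No bond breaks as drawn. Inside the pyrone ring, C8-C6 drops to a single bond, C2-C1 drops to a single bond, and C6-C2 rises to a double bond. C4-C3 is a triple bond in the alkyne and a double bond in the product.

What do you find at the other end of the path? The product is bicyclic, with a six-membered ring made of carbon alone. That ring runs through C1, C2, C6, C8, C4 and C3, and the ring oxygen and the carbonyl carbon stay on as a bridge between C1 and C8. C8 keeps its chlorine, C4 keeps its pyridine ring, and C1 keeps its hydrogen and its ring oxygen.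

Counted from the complex of the two partners, the energies are electronic, at B3LYP-D3(BJ)/def2-SVP in the gas phase; how far a bond has come is measured by the share made of its change in Wiberg bond order from end to end of the path. 21.8 kcal/mol is the barrier, -26.8 kcal/mol the reaction energy. The saddle point in numbers: C8-C4 2.71 Å (bond order 0.16) and C1-C3 1.94 Å (bond order 0.49). 32%: so far, on the mean, the two forming bonds have come at the saddle point; over 234 steps of the class, computed alike, the median is 33%, and the middle eight tenths run from 31% to 35%: this step lies at the lower edge of that span, within a point of its end. Cut in two at their median reaction energy, -32.0 kcal/mol, these steps part so: the more downhill half has its saddle points at a median of 32%, the other half at 34%: in this class the bonds have come less far at the saddle points of the more downhill steps; this step is of the less downhill half. Taken class by class, 159 classes computed alike: the classes' saddle points lie at a median of 26% in the third with the most downhill median reaction energies (-108.0 kcal/mol to -34.6 kcal/mol), 39% in the middle third, 51% in the third at the uphill end (-9.5 kcal/mol to +38.3 kcal/mol); this step's class, at -32.0 kcal/mol, belongs to the middle third; for related steps textbooks know this direction, the more downhill the earlier the saddle point, as the Hammond postulate. Within 2 points of the median of this step's class: there lie eight of ten or more of its steps, and so much a next step of the class has to allow for; less far the more downhill that next step is.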